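Read the groups straight off the drawing: `COC(=O)c1ccc([CH2:4][CH2:3][O:1][CH:9]=[O:7])cc1>>COC(=O)c1ccc([CH:4]=[CH2:3])cc1.[O:1]=[CH:9][OH:7]`. As drawn, from left to right, this step is an ester pyrolysis (syn elimination of an acid from a carboxylic or carbonic ester). The reactant `COC(=O)c1ccc([CH2:4][CH2:3][O:1][CH:9]=[O:7])cc1` is a benzene ring with two groups para to each other: a methyl ester and a two-carbon chain. C4 is the chain carbon attached to the ring, and it carries two hydrogens, one of them H4. C3 is the next carbon along the chain; it also carries two hydrogens, and O1 is bonded to it. O1 is the single-bonded oxygen of a formate ester. That makes C9 a formyl carbon, with one hydrogen of its own, a single bond to O1 and a double bond to O7. The reacting atoms make an unbroken line through the molecule: H4, C4, C3, O1, C9, O7. At the saddle point these six atoms form a ring.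

Now the bonds. H4-C4 breaks and H4-O7 forms: H4 ends up on the oxygen that was the carbonyl oxygen. C3-O1 breaks, and that is the bond separating the chain from the formyl unit. C4-C3 rises to a double bond. O1-C9 rises to a double bond, and C9-O7 drops to a single bond, which means the two oxygens on C9 trade roles. No formal charge is drawn on either side, and one molecule gives two.

The first product, `[CH2:3]=[CH:4]c1ccc(C(=O)OC)cc1`, is new by its vinyl group: C4 now bears the ring and one hydrogen, C3 two hydrogens. The second, `[O:1]=[CH:9][OH:7]`, is formic acid: O1 is its carbonyl oxygen and O7 its hydroxyl oxygen, bearing H4. The benzene ring and the methyl ester are drawn the same on both sides. B3LYP-D3(BJ)/def2-SVP for energies, geometries and harmonic frequencies alike, an ideal gas at 298.15 K and 1 atm; in this class one molecule passes through the saddle point, and barriers count from the reactant at its lowest located minimum. The Gibbs free energy of activation is the electronic barrier plus the changes in zero-point energy and thermal enthalpy, plus the entropy term, which is minus the temperature times the change in entropy. The barrier goes from 45.1 kcal/mol in electronic energy to 41.0 kcal/mol in free energy: by -4.1 kcal/mol. 208 reactions counted for the class: a median correction of -4.8 kcal/mol, four in five between -5.8 kcal/mol and -3.8 kcal/mol; here it lies inside that range. Among these reactions a correction of -4.8 kcal/mol brought the electronic barrier to the one in free energy, within a margin of 1.0 kcal/mol, in at least four cases in five. What the median correction gives here, 40.3 kcal/mol, misses the computed 41.0 kcal/mol by 0.7 kcal/mol: inside the margin.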